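`C[C:6]1(C)[CH:7]=[C:4](c2cc(F)cc(F)c2)[CH:2]=[CH:8][S:3]1>>C[C:6](C)=[CH:7]/[C:4](c1cc(F)cc(F)c1)=[CH:2]\[CH:8]=[S:3]`

`COC(OC)[C:4]1=[CH:7][C:6](C)(C)[S:3][CH:8]=[CH:2]1>>COC(OC)/[C:4]([CH:7]=[C:6](C)C)=[CH:2]/[CH:8]=[S:3]`

One class holds both reactions shown: taken from left to right as drawn, either one is a six-electron ring opening of a 2H-thiopyran, in which the bond from sulfur to the saturated ring carbon breaks, to an open-chain thiocarbonyl compound with a cis middle double bond.

A single group on C4 separates the two structures: the 3,5-difluorophenyl member carries that aryl ring there, joined through one of its ring carbons, and the dimethoxymethyl member carries one carbon bearing two methoxy groups and a hydrogen. On the left-hand side of each member stands a closed six-membered ring of five carbons and one sulfur, with two methyl groups on its saturated carbon. On the right-hand side stands an open chain, with a carbon-sulfur double bond at one end and a carbon bearing the two methyl groups at the other.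

For both members the drawn change is the same. The S3-C6 bond breaks, and the ring is gone. S3-C8 rises to a double bond, C6-C7 rises to a double bond, and C4-C2 rises to a double bond. C7-C4 drops to a single bond, and C2-C8 drops to a single bond.

The changed group sits on C4 on both sides, so it stands on an atom whose bonds change. On the left-hand side C4 is double-bonded to C7 and single-bonded to C2; on the right-hand side it is single-bonded to C7 and double-bonded to C2. The group stands away from the bond that breaks: C7 lies between C4 and C6, while C2 and C8 lie between C4 and S3.

Reactants and products keep their gas-phase structures, and the solvent model is applied to these in a single-point calculation; either member's reaction energy is a difference between the reactant and the product, each at its lowest located minimum: right-hand side less left-hand side; lower means further towards the negative; at 1.0 kcal/mol or less apart, two reaction energies are too close to call; what is compared throughout is the electronic reaction energy at B3LYP-D3(BJ)/def2-SVP.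

The 3,5-difluorophenyl member has a reaction energy of 13.2 kcal/mol in the gas phase, the dimethoxymethyl member one of 14.9 kcal/mol: the 3,5-difluorophenyl member is lower in reaction energy by 1.7 kcal/mol.

Taken in a conductor-like polarizable continuum model of toluene, the reaction energy is 12.5 kcal/mol in the 3,5-difluorophenyl member's case and 13.7 kcal/mol in the dimethoxymethyl member's; the two differ by 1.2 kcal/mol, with the 3,5-difluorophenyl member the lower.

Subtracting the 3,5-difluorophenyl member's reaction energy from the dimethoxymethyl member's gives the energy of a formal exchange: the dimethoxymethyl member's reaction forwards, the 3,5-difluorophenyl member's backwards.

The shifts from the gas phase to the conductor-like model of toluene are -0.7 kcal/mol (the 3,5-difluorophenyl member) and -1.2 kcal/mol (the dimethoxymethyl member); the difference reads +1.7 kcal/mol in the gas phase and +1.2 kcal/mol in the conductor-like model of toluene and so changes by 0.5 kcal/mol.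

In this class, where 222 pairs of 205 reactions are counted, the median sizes are 0.7 kcal/mol for the shift of a reaction energy and 0.3 kcal/mol for the change of a difference; in eight pairs out of ten the change stays at 0.6 kcal/mol or less; a lower member is named in the gas phase in 181 pairs; in the conductor-like model of toluene that member stays lower in 177, gives way in none, and the call is too close in 4; this pair was itself counted.

For one more pair from the class, take the difference as it stands in the gas phase and use that value in the conductor-like model of toluene: eight pairs out of ten stay within 0.6 kcal/mol; the ranking is kept in 177 of 181 ranked pairs; for a single reaction energy the median shift is 0.7 kcal/mol, two times the difference's 0.3 kcal/mol or more; agreement between the two settings is counted; the accuracy of the continuum model is a separate matter.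

Held against that rule, this pair's difference changes by 0.5 kcal/mol, within the rule's 0.6 kcal/mol; and the 3,5-difluorophenyl member keeps the lower reaction energy from the gas phase to the conductor-like model of toluene.

How often such an estimate holds was counted on some computed cases of the class; for further cases it may hold less often.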